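What barrier and what lengths of the breaking bonds belong to the step `c1(Nc2[nH]c(=O)n(c(=O)c2)CCCCOC)ccc(c(c1)[C@@H:1]([CH3:7])[O:3][C:9](=[O:6])C)C>>c1(cc([CH:1]=[CH2:7])c(C)cc1)Nc1cc(=O)n(CCCCOC)c(=O)[nH]1.[C:9](C)(=[O:3])[OH:6]`?

On seeing the structures, the forecaster thought that O6 of the acetate would reach back and take H7 from C7 in one concerted cyclic motion. The forecaster pictured a strongly polarised transition state with the carbon-oxygen bond breaking ahead of the proton transfer. It expected substantial cationic character on C1 and a leaving group close to an acetate ion pair. The forecaster reasoned that the aryl ring on C1 would stabilise the developing positive charge. Extra alkyl substitution at this secondary benzylic centre should help further than in a simple primary ester. The ortho methyl group should add slight donation. The forecaster judged the anilino nitrogen to have only a small effect, since it would sit meta to the carbon bearing C1. The forecaster judged the ring with the two carbonyl groups and the methoxybutyl chain to be remote spectators.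

For the height of the barrier, the forecaster reasoned that secondary benzylic esters would need clearly less than simple ethyl esters. It argued that the cyclic transition state would lose little entropy because only a few rotors would freeze. The free energy barrier should therefore stay close to the enthalpy barrier. Given the benzylic stabilisation, the forecaster expected C1-O3 to be greatly stretched at the saddle point. C7-H7 should be only moderately lengthened.

The reaction is a loss of acetic acid from an acetate.

The source of both geometries and energies is a neural network potential, OrbMol v2. The potential mimics ωB97M-V/def2-TZVPD. A small network taught on like steps at the potential's target DFT level adjusted the electronic energies and left the geometries unchanged.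

The zero is the reactant-side minimum, in gas-phase free energy (low modes after Grimme, at 298 K and 1 atm).

The step comes out at an activation barrier of 40.7 kcal/mol. The blind forecast of 41.0 kcal/mol for the barrier proved 0.3 kcal/mol too high. The same step has an energy of reaction of 2.3 kcal/mol from start to end of the path, where the products stay together as one complex. The barrier belongs to one initial conformer.

Now the bonds themselves. GFN2-xTB gave the Wiberg bond orders. In the reactant, C1 carries the methyl carbon C7 and the ester oxygen O3, and O3 is joined to the acetyl carbon C9, whose carbonyl oxygen is O6. In the acetic acid product, O3-C9 is the double bond and C9-O6 the single bond, with the former H7 on O6. In the other product, C1-C7 is a double bond.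

The bond that forms is O6-H7. The calculation sets an O6-H7 distance of 1.34 Å at the saddle point beside O6-H7 of length 0.97 Å at the product end. The saddle point carries O6-H7 with a bond order of 0.33. Around C9 it has C9-O6 with a bond order of 1.41 and O3-C9 with a bond order of 1.48. Between the two carbons of the new double bond it has C1-C7 with a bond order of 1.36.

C1-O3 and C7-H7 are the two bonds that break. The saddle point has C1-O3 with a bond order of 0.29 and C7-H7 with a bond order of 0.48. The optimised structures give C1-O3 of length 1.46 Å at the reactant end of the path and a C1-O3 distance of 2.05 Å in the transition structure. The forecast of 2.25 Å for C1-O3 was 0.20 Å too long. For the remaining bond of the pair, the computation returns C7-H7 measuring 1.08 Å at the path's start and a C7-H7 distance of 1.30 Å in the transition structure. The guess of 1.27 Å for C7-H7 turned out 0.03 Å too short. Not drawn is a hydrogen bond at the end, from a hydrogen on nitrogen to O3. Thermal terms come from the potential without the correction.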